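The groups at the reacting atoms can be read straight off the drawing: `C1C[C:1](=[O+:2][O-:3])C1.CCOC(=O)C[SH:7]>>CCOC(=O)C[S:7][C:1]1([O:2][OH:3])CCC1`. As drawn, from left to right, this step is an addition of the S-H bond of a single thiol molecule across a carbonyl oxide, computed in the gas phase.

The carbonyl oxide is built on a four-membered carbon ring. Within that ring C1 has two methylene neighbours, and outside it C1 is doubly bonded to O2. O2 bears a formal positive charge and is singly bonded to O3, the end oxygen, which bears a formal negative charge. The thiol partner is an ethyl ester: a methylene group stands between the ester carbonyl and S7, and S7 bears H7. On the product side there is one molecule with no formal charges. Two bonds are new: C1-S7 forms, joining the two partners, and O3-H7 forms at the end oxygen. S7-H7 breaks, and H7 passes from S7 to O3. C1-O2 drops to a single bond. C1 now carries S7 and O2 beside its two ring neighbours, and it has no hydrogen on it. O2, O3 and H7 make up a hydroperoxide group on C1. S7 now stands between C1 and the methylene group next to the ester carbonyl.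

The two levels differ in how the energy is computed, not in the structures: the geometries are those of B3LYP-D3(BJ)/def2-SVP; the comparison is of electronic energies in the gas phase; each reaction energy is taken between the separate, relaxed molecules of the two sides. This step's reaction energy reads -53.8 kcal/mol at B3LYP-D3(BJ)/def2-SVP and -47.1 kcal/mol at B3LYP-D3(BJ)/def2-TZVP: a shift of +6.7 kcal/mol. In this class, with 92 steps counted, the median shift is +6.0 kcal/mol, with eight of ten between +5.2 kcal/mol and +7.4 kcal/mol; this step is among those counted and lies inside that span. Given a further step of the class, the reaction energy at B3LYP-D3(BJ)/def2-TZVP is estimated as the one at B3LYP-D3(BJ)/def2-SVP plus 6.0 kcal/mol, allowing 1.4 kcal/mol (how far that span reaches from its median); the margin tells how well the one level can stand in for the other in this class, not how accurate either is. Worked on this step, -53.8 kcal/mol plus 6.0 kcal/mol makes -47.8 kcal/mol, against -47.1 kcal/mol at B3LYP-D3(BJ)/def2-TZVP; the difference, 0.7 kcal/mol, is inside the margin; if the 6.0 kcal/mol is left out, the gap comes to 6.7 kcal/mol.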